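Question: for the endo addition of the diene `[CH2:9]=[CH:3][CH:7]=[CH2:1]` to `O=C1CC[CH:4]=[C:6]1Br`, what does "the barrier" amount to in each way of quoting it?

As drawn, C6 carries the bromine and is joined to the carbonyl carbon of a five-membered ring, while C4 carries a hydrogen and a ring methylene group. C9 and C1 are the unsubstituted methylene ends of the diene. C9-C4 forms and C1-C6 forms. C9-C3, C7-C1 and C4-C6 each drop to a single bond, and C3-C7 rises to a double bond. The reacting atoms make a ring of six atoms at the transition state, and the outcome is `O=C1CC[C@@H]2CC=CC[C@]12Br`.

The forecaster reasoned that the ketone and the bromine should make the alkene a better acceptor, and that the bromine would cost something on approach. It therefore expected a climb below that of a plain alkene, though not by a wide margin. For the reaction energy, the forecaster argued that trading two pi bonds for two sigma bonds should release much energy, and that the quaternary carbon and the ring fusion would take a little of it back.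

On convention, what follows is electronic energy at ωB97M-V/def2-TZVP on geometries from B3LYP-D3(BJ)/def2-SVP in the gas phase wherever nothing else is named, with each barrier counted from the separated molecules. For the saddle point the calculation finds a barrier of 19.7 kcal/mol in electronic energy above the separated molecules at ωB97M-V/def2-TZVP//B3LYP-D3(BJ)/def2-SVP in the gas phase. Concerning this height, the blind forecast of 16.0 kcal/mol for the barrier in electronic energy above the separated molecules at ωB97M-V/def2-TZVP//B3LYP-D3(BJ)/def2-SVP in the gas phase came out 3.7 kcal/mol too low. The two sides are linked by a reaction energy in electronic energy between the separate, relaxed molecules of the two sides at ωB97M-V/def2-TZVP//B3LYP-D3(BJ)/def2-SVP in the gas phase that comes to -44.4 kcal/mol. The blind forecast of -36.0 kcal/mol for the reaction energy in electronic energy between the separate, relaxed molecules of the two sides at ωB97M-V/def2-TZVP//B3LYP-D3(BJ)/def2-SVP in the gas phase came out 8.4 kcal/mol too high.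

Now the kinds of energy. Vibrations come in with a barrier of 21.8 kcal/mol in electronic energy with zero-point energy above the separated molecules at ωB97M-V/def2-TZVP//B3LYP-D3(BJ)/def2-SVP in the gas phase. The enthalpy of activation is the enthalpy of the saddle point minus that of the starting molecules, with thermal terms included. Here it appears as a barrier of 20.8 kcal/mol in enthalpy above the separated molecules at ωB97M-V/def2-TZVP//B3LYP-D3(BJ)/def2-SVP in the gas phase. The next kind is a barrier of 35.0 kcal/mol in free energy (harmonic, 1 atm) above the separated molecules at ωB97M-V/def2-TZVP//B3LYP-D3(BJ)/def2-SVP in the gas phase. Treating the low modes differently yields a barrier of 35.2 kcal/mol in free energy (low modes after Grimme, 1 atm) above the separated molecules at ωB97M-V/def2-TZVP//B3LYP-D3(BJ)/def2-SVP in the gas phase. With the other standard state one has a barrier of 33.3 kcal/mol in free energy (low modes after Grimme, 1 M) above the separated molecules at ωB97M-V/def2-TZVP//B3LYP-D3(BJ)/def2-SVP in the gas phase.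

Finally the levels: on the geometries optimised at B3LYP-D3(BJ)/def2-SVP, the saddle point's and those of the minima on both sides, the barrier in electronic energy above the separated molecules in the gas phase comes to 12.7 kcal/mol at B3LYP-D3(BJ)/def2-SVP, 12.5 kcal/mol at B3LYP-D3(BJ)/6-31G(d), 14.0 kcal/mol at PBE0-D3(BJ)/def2-TZVP, 20.6 kcal/mol at ωB97X-D/def2-TZVP and 19.7 kcal/mol at ωB97M-V/def2-TZVP. Against the geometry's own level, in electronic energy in the gas phase, the change from B3LYP-D3(BJ)/def2-SVP to ωB97X-D/def2-TZVP//B3LYP-D3(BJ)/def2-SVP raises the barrier, counted from the separated molecules, by 8.0 kcal/mol.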